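How high is the barrier for this step? Here is the step: `[Pd+:2]<-1(<-[n:5]2c(-c3cc(C(C)(C)C)cc[n:4]31)cc(C(C)(C)C)cc2)[C@@H:1]([CH2:3]c1nc2cc(c(Br)cc2n1[C@H]1[C@@H]([C@H](O)[C@@H](CO)O1)O)Br)C(=O)OC>>[PdH+:2]<-1<-2(<-[n:5]3ccc(C(C)(C)C)cc3-c3[n:4]2ccc(c3)C(C)(C)C)<-[CH:1](C(OC)=O)=[CH:3]1c1nc2c(n1[C@H]1[C@H](O)[C@@H]([C@H](O1)CO)O)cc(c(c2)Br)Br`. The step is the loss of a beta hydrogen from a cationic palladium alkyl to the metal. By the drawing, Pd2-H3 forms, and C3-H3 breaks; C3 joins Pd2 as part of the bound alkene. The neural network potential OrbMol v2 gave both energies and geometries. First, what sits on the metal. An arrow marks a ligand atom that lends electrons to the metal, and neighbouring carbons with arrows are held side-on as one unit. At the start Pd2 holds di-tert-butylbipyridine. Around Pd2 I count N4, N5 and C1 as the bonded atoms, and C1-C3 is the chain that turns into the alkene. C1 carries a methyl ester, and C3 carries a benzimidazole with bromines on its benzene ring and a sugar on its ring nitrogen. It is not drawn, but at the start H3 and C3 are already held by Pd2, an agostic contact. At the start C1 stands across Pd2 from N5, at the end the former H3 from N4; rearranged forms were left out. The bound alkene ends with its two groups on opposite sides of the double bond. The whole is a singly charged cation, taken without a counterion.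

The forecast came first, and the forecaster had the drawing, the type of step and a note on the start, with no number. The forecaster took the start for a strongly agostic cation, with C3-H3 leaning into the vacant site on an electron-poor palladium, and judged that much of the reorganisation was already paid for, which left a short slide of H3 from C3 onto Pd2 and suggested a small barrier. The rigid bipyridine, in this view, held its nitrogens in place and offered no strong donation, and the hydride and alkene of the product would each face a nitrogen, a comfortable arrangement. The ester on C1 seemed likely to strengthen the alkyl bond and make the new alkene a poorer donor to the cation, which pushed the product up in energy. Against that, the benzimidazole on C3 could conjugate with the new double bond and stabilise positive character at C3, although its bulk and the bromines took some density away, and the forecaster concluded that the alkene would hold only moderately. The forecaster settled on a small barrier and a product somewhat uphill, with a fairly late saddle because the product lay higher, Pd2-H3 almost a full hydride bond and C3-H3 well stretched.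

Now the calculation. OrbMol v2 imitates ωB97M-V/def2-TZVPD; a small network taught at that level on like steps corrected the electronic energies. Zero-point energy is missing from the electronic energies, and a hydrogen moves in this step. Numbers mean gas-phase electronic energy, counted from the first minimum. The path passes through a saddle point 4.9 kcal/mol above the start. The path was traced from one initial conformer. The end lies 2.1 kcal/mol above the start. Now the verdicts on the energies: the guess of 6.5 kcal/mol for the barrier lay 1.6 kcal/mol too high, and the guess for the end minus the start, 3.0 kcal/mol, proved 0.9 kcal/mol too high. In one direction, forward or back, the barrier is near the error of the method. On to the bonds that react. At the outset C3-H3 is 1.24 Å, at the top 1.77 Å, and at the top Pd2-H3 is 1.53 Å, at the finish 1.51 Å. The forecast of 1.45 Å for C3-H3 at the transition state proved 0.32 Å too short. The guess for Pd2-H3 at the transition state, 1.60 Å, turned out 0.07 Å too long. Pd2-C3 passes from 2.25 Å at the outset to 2.21 Å at the top, and C1-C3 passes from 1.47 Å at the outset to 1.40 Å at the top and to 1.37 Å at the finish. The rest of the metal's surroundings go in my notes too. Pd2-C1 comes to 2.09 Å at the top, against 2.00 Å at the outset and 2.17 Å at the finish, and at the outset Pd2-N4 is 2.07 Å, at the top 2.14 Å, at the finish 2.18 Å. Pd2-N5 moves from 2.12 Å through 2.08 Å at the top to 2.07 Å, and the angle C1-Pd2-N4 moves from 105° through 99° at the top to 102°.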